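The forecaster could see the drawn structures and the list of bonds that change, and it could see no number from the calculation. The reaction as drawn is `[H]/[N:9]=[CH:5]/CC(C)[CH:4]([CH3:7])[CH2:8]N>>CC(C[CH:5]([NH2:9])[CH2:8]N)[CH:4]=[CH2:7]`. Take the left side as a chemist would. C5 and N9 are joined by a double bond, so this is an imine with a hydrogen on nitrogen. C4 carries the methyl carbon C7 and also C8, and C8 carries an amino group. One hydrogen of that methyl group is named H7. C5 is tied back to C4 through two carbons, one of which bears a methyl group of its own. On the right side, C8 sits on C5, the former H7 sits on N9, and C4 and C7 are joined by a double bond. Two bonds form, C5-C8 and N9-H7. Two bonds break, C8-C4 and C7-H7. C5-N9 drops to a single bond, and C4-C7 rises to a double bond. The reacting atoms N9, C5, C8, C4, C7 and H7 form a ring of six atoms at the transition state.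

The forecaster pictured one cyclic motion in which C8 would move from C4 to C5 and H7 would move from C7 to N9. The forecaster reasoned that an unactivated carbon-carbon bond and an unactivated carbon-hydrogen bond had to break with no polar or radical help. It expected the carbon in transit to overlap poorly with the pi system. It thought both points would push the barrier up. The forecaster expected no help from the amino group or from the imine. It judged that the bonds traded would roughly balance, so the transition state should be central. It expected C5-C8 to be long at the transition state, and it pictured H7 about midway between C7 and N9.

Now to the calculation, starting with the energies. What follows is electronic energy at ωB97M-V/def2-TZVP on geometries from B3LYP-D3(BJ)/def2-SVP in the gas phase wherever nothing else is named, with each barrier counted from the minimum at the reactant end of the path. The two ends of the path are set apart by a reaction energy in electronic energy between the minima at the two ends of the path at ωB97M-V/def2-TZVP//B3LYP-D3(BJ)/def2-SVP in the gas phase that comes to 8.5 kcal/mol. Now the climb: with the saddle point and the minima on both sides kept as optimised at B3LYP-D3(BJ)/def2-SVP, the barrier in electronic energy above the minimum at the reactant end of the path in the gas phase comes to 84.7 kcal/mol at B3LYP-D3(BJ)/def2-SVP, 92.9 kcal/mol at M06-2X/def2-TZVP and 94.0 kcal/mol at ωB97M-V/def2-TZVP. The blind forecast of 75.0 kcal/mol for the barrier in electronic energy above the minimum at the reactant end of the path at ωB97M-V/def2-TZVP//B3LYP-D3(BJ)/def2-SVP in the gas phase came out 19.0 kcal/mol too low.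

The lengths come next, beginning with the carbon that moves. The bond it must leave has a C8-C4 distance of 1.54 Å at the reactant end of the path, and the optimised structure on the way across has a C8-C4 distance of 2.11 Å at the transition state. The carbon-carbon bond being made ends as a C5-C8 distance of 1.55 Å at the product end of the path, and on the way there the calculation has a C5-C8 distance of 2.54 Å at the transition state. The forecast of 2.20 Å for C5-C8 came out 0.34 Å too short.

The hydrogen is the other moving part. Its old bond to carbon has a C7-H7 distance of 1.10 Å at the reactant end of the path, and on the way across the calculation has a C7-H7 distance of 1.78 Å at the transition state. Its new bond to nitrogen ends as an N9-H7 distance of 1.02 Å at the product end of the path, and the crossing structure has an N9-H7 distance of 1.09 Å at the transition state. As to the hydrogen on its way to nitrogen, the forecast of 1.35 Å for N9-H7 came out 0.26 Å too long.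

Lengths leave open how much of each bond is present during the crossing, so the bond orders and charges are the next thing to read. Charges are IAO charges and bond orders are Wiberg bond orders in the IAO basis, at B3LYP-D3(BJ)/def2-SVP. The bond order of C5-C8 at the transition state, 0.22, is smaller than that of N9-H7, 0.72, and the bond order of C8-C4 at the transition state, 0.51, is larger than that of C7-H7, 0.17. The two bonds that change order have C4-C7 with a bond order of 1.42 at the transition state and C5-N9 with a bond order of 1.51. The moving carbon has a charge of -0.12 e on C8 at the reactant end of the path and then a charge of -0.28 e on C8 at the transition state. The moving hydrogen has a charge of 0.13 e on H7 at the reactant end of the path and then a charge of 0.25 e on H7 at the transition state.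

Last comes the question of how the changes share out across the step. C5-C8 has covered 23% of the way to its product bond order, and C8-C4 has covered 49% of the way to its product bond order. N9-H7 has covered 80% of the way to its product bond order, and C7-H7 has covered 83% of the way to its product bond order. The path runs in one stage, and along the path C7-H7 and N9-H7 change together. The four forming and breaking bonds have made 59% of their change in bond order on average at the transition state, with a synchronicity of 0.74 at the transition state. On where the structure stands along the path, the blind forecast that the transition state would be central holds: this is a central transition state.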